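Can you walk me through this step bond by bond, `O=[C:2]1[CH2:9]/[C:6](=C/Cc2ccccc2)[O:8]1>>O=[C:2]=[O:8].C(Cc1ccccc1)=[C:6]=[CH2:9]`?

Let us read the drawing before anything else. The ring has four atoms: C2, C9, C6 and O8. C2 carries a carbonyl oxygen outside the ring, and O8 joins C2 to C6. C9 is a methylene group between C2 and C6. C6 carries an exocyclic double bond, and the far carbon of that double bond bears a benzyl group.

As drawn, from left to right, this step is a loss of carbon dioxide from a 4-alkylidene beta-lactone to an allene.

Two bonds break, C9-C2 and O8-C6. C2-O8 rises to a double bond, and C9-C6 rises to a double bond.

From the structures alone, the forecaster reasoned that both bonds would break through a single transition state. It argued that a fragment with one bond still intact would have no well of its own. Stretching C9-C2 should put negative charge on C9, and the exocyclic double bond should delocalize that charge. C2 should become acylium-like, with help from O8. The forecaster thought O8-C6 would be the stronger bond because conjugation with the alkene should shorten it. Breaking O8-C6 should also leave unfavourable vinyl-cation character on C6. So C9-C2 was expected to lengthen first, with O8-C6 lagging. The transition state should be central because the step should give off energy in forming carbon dioxide. The forecaster reasoned that the forming pi bonds would only partly repay the two breaking bonds, and that this would set the height of the barrier.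

Now let us follow the path. The level is B3LYP-D3(BJ)/def2-SVP in the gas phase and the energies are given in electronic energy, unless something else is named; a barrier is counted from the minimum at the reactant end of the path. Also, by bond order is meant the Wiberg bond order in the IAO basis.

How many stages does the path have? The blind forecast that the path would run in one stage holds: the path runs in one stage.

Start with the two ring bonds, C9-C2 and O8-C6. 24% into the stretch of the path in which the bonds change, the electronic energy at B3LYP-D3(BJ)/def2-SVP in the gas phase stands at 26.6 kcal/mol above the minimum at the reactant end of the path; C9-C2 is 1.56 Å long (bond order 0.89), O8-C6 is 1.85 Å long (0.67).

Which of the two changes sooner? The blind forecast that C9-C2 would change before O8-C6 along the path does not hold: along the path O8-C6 changes before C9-C2. O8-C6 is half changed at 39% of the stretch of the path in which the bonds change, and C9-C2 is half changed at 62% of that stretch.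

Where does the transition state lie? The transition state lies at 56% of that stretch.

How much of the bond change is done there? The blind forecast that the transition state would be central holds: the two breaking bonds have made 60% of their change in bond order at the transition state, on average: by that measure (under 40% early, over 60% late) it is central; where it lies on the way, in per cent of the stretch, is another measure.

How high is the climb? The calculation gives a barrier in electronic energy above the minimum at the reactant end of the path at ωB97M-V/def2-TZVP//B3LYP-D3(BJ)/def2-SVP in the gas phase that comes to 48.7 kcal/mol. Beside it stands a barrier in electronic energy above the minimum at the reactant end of the path at B3LYP-D3(BJ)/def2-SVP in the gas phase that comes to 44.3 kcal/mol. The blind forecast of 32.0 kcal/mol for the barrier in electronic energy above the minimum at the reactant end of the path at B3LYP-D3(BJ)/def2-SVP in the gas phase lies 12.3 kcal/mol under the calculated value.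

Then return to C9-C2 and O8-C6. 96% into the stretch of the path in which the bonds change, the electronic energy at B3LYP-D3(BJ)/def2-SVP in the gas phase stands at 20.4 kcal/mol above the minimum at the reactant end of the path; C9-C2 is 2.22 Å long (bond order 0.11), O8-C6 is 2.44 Å long (0.02).

The point at 96% of that stretch is not the path's end: its energy stands 23.2 kcal/mol above the minimum at the product end of the path. The step has a reaction energy of -2.8 kcal/mol in electronic energy between the minima at the two ends of the path at B3LYP-D3(BJ)/def2-SVP in the gas phase.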